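`N#C[C:5]#[N+:8][O-:4].O=C/[CH:3]=[CH:7]/C(F)(F)F`

A cyano group sits on C5 of the nitrile oxide `N#C[C:5]#[N+:8][O-:4]`, where C5 is triple-bonded to N8, N8 bears a formal positive charge and O4, bonded to N8, bears a formal negative charge. The alkene `O=C/[CH:3]=[CH:7]/C(F)(F)F` has a formyl group on C3 and a trifluoromethyl group on C7, each of these two carbons also bears one hydrogen, and the two groups are drawn trans across the C3-C7 double bond. The product side holds one molecule, `N#C[C:5]1=[N:8][O:4][C@H:7](C(F)(F)F)[C@H:3]1C=O`. As drawn, from left to right, this step is a 1,3-dipolar cycloaddition of a nitrile oxide to an alkene. Two bonds are new on the product side. C5-C3 forms between the carbon that bears the cyano group and the carbon that bears the formyl group. O4-C7 forms between the oxygen of the nitrile oxide and the carbon that bears the trifluoromethyl group. The triple bond C5-N8 becomes a double bond, and C3-C7 drops to a single bond. No atom leaves either molecule. The atoms C5, N8, O4, C7 and C3 make up a ring of five atoms in the product, where N8 and O4 carry no formal charge and C3 and C7 are stereocentres, each drawn with a defined configuration. The two levels differ in how the energy is computed, not in the structures: the geometries are those of B3LYP-D3(BJ)/def2-SVP; all energies are electronic energies in the gas phase; reaction energies are differences between the separate, relaxed molecules of the two sides. From B3LYP/def2-SVP to B3LYP-D3(BJ)/def2-SVP this step's reaction energy goes from -31.5 kcal/mol to -38.1 kcal/mol, a shift of -6.6 kcal/mol. In this class, with 1,539 steps counted, the median shift is -7.3 kcal/mol and eight of ten fall between -8.8 kcal/mol and -5.9 kcal/mol; this step is among those counted and lies inside that span. As to a further step of the class, the reaction energy at B3LYP-D3(BJ)/def2-SVP is estimated as the one at B3LYP/def2-SVP less 7.3 kcal/mol, with a margin of 1.5 kcal/mol (how far that span reaches from its median); it is the shift's spread that the margin measures: how near either level comes to the true value is another matter. This step by the rule: -31.5 kcal/mol less 7.3 kcal/mol comes to -38.8 kcal/mol, where B3LYP-D3(BJ)/def2-SVP gives -38.1 kcal/mol; the difference, 0.7 kcal/mol, is inside the margin. With the geometries unchanged, a better level, ωB97M-V/def2-TZVP, gives this step a reaction energy of -48.1 kcal/mol.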